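`[H]/N=[CH:2]\C.[H]/N=[C:5](/C)[N:4](N)N`

Given the bonds to be made, C5-C2 and N4-H2, and the bonds to be broken, C2-H2 and N4-C5, in the reaction `[H]/N=[CH:2]\C.[H]/N=[C:5](/C)[N:4](N)N>>[H]/N=[C:5](C)\[C:2](C)=N\[H].N[NH:4]N`, what barrier does this step carry, and what margin goes with it on a further step? A carbon-carbon bond forms, a hydrogen-nitrogen bond forms, a carbon-hydrogen bond breaks and a carbon-nitrogen bond breaks: this pattern the step shares with the other members of its class, steps that start from two molecules, all from a public data set, all recomputed at one level. In the steps of one class the same bonds change and the same ones share an atom; the members have at most 10 non-hydrogen atoms. One molecule is ethanimine, `[H]/N=[CH:2]\C`: its imine carbon C2 bears a methyl group and H2 and is double-bonded to a nitrogen that carries one hydrogen. The other molecule, `[H]/N=[C:5](/C)[N:4](N)N`, has an imine carbon too: C5 bears a methyl group, is double-bonded to a nitrogen that carries one hydrogen, and is singly bonded to N4. N4 bears two amino groups beside C5 and, as drawn, no hydrogen. Each of C2 and N4 exchanges one partner: C2 gives up H2 for C5, and N4 gives up C5 for H2. At the saddle point the reacting atoms C5, C2, H2 and N4 form a ring of four atoms. The new bond C5-C2 links the two imine carbons in a diimine, `[H]/N=[C:5](C)\[C:2](C)=N\[H]`, where C2 and C5 each bear a methyl group and an imine nitrogen; the new bond N4-H2 gives triazane, `N[NH:4]N`, whose central atom N4 bears the former H2 and the two amino groups. In this class two molecules meet at the saddle point; level, geometries and harmonic frequencies: B3LYP-D3(BJ)/def2-SVP; ideal gases, 298.15 K, 1 atm each; barriers count from the separated molecules. From electronic to Gibbs free energy a barrier adds three changes: zero-point energy, thermal enthalpy, and entropy times minus the temperature. In electronic energy the barrier is 65.8 kcal/mol, in free energy 77.5 kcal/mol: this step's correction comes to +11.7 kcal/mol. At the saddle point the two partners travel and tumble as one body; the free motion that is lost shows in the entropy term, +12.6 kcal/mol by itself. Over 130 counted steps of the class: a median correction of +9.7 kcal/mol, +8.3 kcal/mol to +11.2 kcal/mol for four in five; this step's correction lies over that range. The rule to carry over: electronic barrier plus 9.7 kcal/mol gives the barrier in free energy, within 1.5 kcal/mol for at least four in five counted steps. Here: 75.5 kcal/mol by the sum, 77.5 kcal/mol by the calculation: 2.0 kcal/mol apart, outside the margin.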